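I start with the drawing: `CCCC(=O)[N:7]=[S@:9](C)[CH2:8][C:4](C)=[CH2:3]>>CCCC(=O)[N:7]([CH2:3][C:4](C)=[CH2:8])[S:9]C`

N7 carries a butanoyl group and is joined to S9 by a double bond. S9 holds a methyl group and the methylene carbon C8. C8 is bonded to C4, and C4 bears a methyl group and a double bond to the terminal methylene C3. On the right side, C3 is bonded to N7, and N7 keeps S9 and the butanoyl group. So C3-N7 forms and C8-S9 breaks. C4-C8 rises to a double bond. C3-C4 and N7-S9 each drop to a single bond.

As drawn, from left to right, this step is a [2,3] rearrangement of an allyl sulfilimine to an N-allyl sulfenamide.

I take the structures as optimised: the saddle point and the minima on both sides come from B3LYP-D3(BJ)/def2-SVP in gas phase. Every other level below is a single point on those structures. How high is the barrier at the geometry's own level? How much energy does the step release? How far do these two numbers differ from level to level?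

Unless something else is named, an energy here is an electronic energy at B3LYP-D3(BJ)/def2-SVP in the gas phase and a barrier is counted from the reactant at its lowest located minimum.

I begin with the geometry's own level. The calculation gives a barrier of 17.2 kcal/mol at B3LYP-D3(BJ)/def2-SVP in the gas phase, in electronic energy, above the reactant at its lowest located minimum. For the whole step I write down a reaction energy of -28.2 kcal/mol at B3LYP-D3(BJ)/def2-SVP in the gas phase, in electronic energy, between the reactant and the product, each at its lowest located minimum.

Next I keep the functional and swap the basis set. The passage over the saddle point now costs a barrier of 18.0 kcal/mol at B3LYP-D3(BJ)/6-31G(d)//B3LYP-D3(BJ)/def2-SVP in the gas phase, in electronic energy, above the reactant at its lowest located minimum. The sulfenamide side comes out with a reaction energy of -26.2 kcal/mol at B3LYP-D3(BJ)/6-31G(d)//B3LYP-D3(BJ)/def2-SVP in the gas phase, in electronic energy, between the reactant and the product, each at its lowest located minimum. From B3LYP-D3(BJ)/def2-SVP to B3LYP-D3(BJ)/6-31G(d)//B3LYP-D3(BJ)/def2-SVP the barrier, counted from the reactant at its lowest located minimum, moves by 0.8 kcal/mol: the two values count as about the same; both barriers are in electronic energy in the gas phase.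

Now I go back to the original basis set and change the functional. What does the saddle point cost here? I note a barrier of 20.5 kcal/mol at PBE0-D3(BJ)/def2-SVP//B3LYP-D3(BJ)/def2-SVP in the gas phase, in electronic energy, above the reactant at its lowest located minimum. The whole step comes to a reaction energy of -28.3 kcal/mol at PBE0-D3(BJ)/def2-SVP//B3LYP-D3(BJ)/def2-SVP in the gas phase, in electronic energy, between the reactant and the product, each at its lowest located minimum. From B3LYP-D3(BJ)/def2-SVP to PBE0-D3(BJ)/def2-SVP//B3LYP-D3(BJ)/def2-SVP the barrier, counted from the reactant at its lowest located minimum, rises by 3.3 kcal/mol; both barriers are in electronic energy in the gas phase.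

Three levels remain, and all three share a basis set that I have not used yet. I take M06-2X/def2-TZVP now. The saddle point stands at a barrier of 26.1 kcal/mol at M06-2X/def2-TZVP//B3LYP-D3(BJ)/def2-SVP in the gas phase, in electronic energy, above the reactant at its lowest located minimum. The sulfenamide side has a reaction energy of -22.4 kcal/mol at M06-2X/def2-TZVP//B3LYP-D3(BJ)/def2-SVP in the gas phase, in electronic energy, between the reactant and the product, each at its lowest located minimum. From B3LYP-D3(BJ)/def2-SVP to M06-2X/def2-TZVP//B3LYP-D3(BJ)/def2-SVP the barrier, counted from the reactant at its lowest located minimum, rises by 8.9 kcal/mol; both barriers are in electronic energy in the gas phase.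

Then comes ωB97X-D/def2-TZVP. For the saddle point I write a barrier of 26.5 kcal/mol at ωB97X-D/def2-TZVP//B3LYP-D3(BJ)/def2-SVP in the gas phase, in electronic energy, above the reactant at its lowest located minimum. The whole step has a reaction energy of -21.8 kcal/mol at ωB97X-D/def2-TZVP//B3LYP-D3(BJ)/def2-SVP in the gas phase, in electronic energy, between the reactant and the product, each at its lowest located minimum. From B3LYP-D3(BJ)/def2-SVP to ωB97X-D/def2-TZVP//B3LYP-D3(BJ)/def2-SVP the barrier, counted from the reactant at its lowest located minimum, rises by 9.3 kcal/mol; both barriers are in electronic energy in the gas phase.

One level is left, ωB97M-V/def2-TZVP. Its saddle point costs a barrier of 27.3 kcal/mol at ωB97M-V/def2-TZVP//B3LYP-D3(BJ)/def2-SVP in the gas phase, in electronic energy, above the reactant at its lowest located minimum. The step ends with a reaction energy of -21.4 kcal/mol at ωB97M-V/def2-TZVP//B3LYP-D3(BJ)/def2-SVP in the gas phase, in electronic energy, between the reactant and the product, each at its lowest located minimum. From B3LYP-D3(BJ)/def2-SVP to ωB97M-V/def2-TZVP//B3LYP-D3(BJ)/def2-SVP the barrier, counted from the reactant at its lowest located minimum, rises by 10.1 kcal/mol; both barriers are in electronic energy in the gas phase.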